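`[CH2:2]=[N+:8]=[N-:4].FC(F)[C:7]#[CH:9]>>FC(F)[C:7]1=[CH:9][N:4]=[N:8][CH2:2]1`

`O=S(=O)(c1ccccc1)[CH:2]=[N+:8]=[N-:4].FC(F)[C:7]#[CH:9]>>O=S(=O)(c1ccccc1)[C@@H:2]1[N:8]=[N:4][CH:9]=[C:7]1C(F)F`

Each of the two reactions drawn here, read from left to right, is a 1,3-dipolar cycloaddition of a diazo compound to an alkyne.

In both reactions the alkyne is the same molecule, `[CH:9]#[C:7]C(F)F`, a terminal alkyne in which C7 bears a difluoromethyl group and C9 bears a hydrogen. Both reactions also share the diazo unit, a chain of C2, N8 and N4 in which C2 is double-bonded to N8 and N8 to N4, with a formal positive charge on the central N8 and a formal negative charge on the terminal N4. Two bonds form in each reaction: C2-C7 joins the diazo carbon to the substituted alkyne carbon, and N4-C9 joins the terminal nitrogen to the alkyne carbon that bears hydrogen. No bond is drawn as breaking. The C2-N8 bond drops to a single bond, and the C7-C9 triple bond becomes a double bond. The diazo compound of the hydrogen member is diazomethane, in which C2 carries two hydrogens. In the phenylsulfonyl member, a phenylsulfonyl group takes the place of one of those hydrogens, attached to C2 through its sulfur. This group sits directly on C2, an atom that gains a bond in the reaction. Each product is a neutral ring of five atoms, in the order C2, C7, C9, N4, N8, with the difluoromethyl group on C7. Its saturated ring atom is C2: a methylene carbon in the hydrogen member, and in the phenylsulfonyl member a stereocentre bearing hydrogen and the phenylsulfonyl group.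

At 1.0 kcal/mol or less a gap counts as too close to call; both kinds of energy are computed on one set of geometries, optimised at B3LYP-D3(BJ)/def2-SVP, with the harmonic frequencies from there; the zero of both barriers is the separated molecules; the barriers are given at B3LYP-D3(BJ)/def2-SVP, in the gas phase, all of them; the free energies are for 298.15 K, each molecule taken as an ideal gas at 1 atm; from two separated molecules a barrier in free energy also counts the free motion that is lost when the two move as one at the saddle point, which the electronic energy leaves out.

In electronic energy the calculation gives 7.1 kcal/mol for the hydrogen member and 8.0 kcal/mol for the phenylsulfonyl member; with 0.9 kcal/mol between the two, the barriers are too close to call.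

The hydrogen member comes to a barrier of 19.6 kcal/mol in free energy, the phenylsulfonyl member to one of 21.8 kcal/mol; the gap is 2.2 kcal/mol, and the lower barrier is the hydrogen member's.

Between electronic energy and free energy the two barriers move by +12.5 kcal/mol (the hydrogen member) and +13.8 kcal/mol (the phenylsulfonyl member); the gap, the phenylsulfonyl member's barrier less the hydrogen member's, goes from +0.9 kcal/mol to +2.2 kcal/mol: a move of 1.3 kcal/mol.

Among 407 counted pairs that 380 reactions of the class form, a single barrier moves by a median of 12.9 kcal/mol, the gap of a pair by a median of 0.6 kcal/mol, signs left aside; eight of ten gaps stay within 1.1 kcal/mol; of the 282 pairs whose gap is called in electronic energy, the order in free energy is the same in 237, the reverse in 1 and too close to call in 44; the count takes in this pair too.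

Turning to a further pair of the class, carry the gap over from electronic energy to free energy unchanged and allow 1.1 kcal/mol, which covers eight cases of ten; the barriers themselves move at least twice as far: 12.9 kcal/mol in the median against 0.6 kcal/mol; these numbers are on the change of the kind of energy alone, not on how true the harmonic treatment is.

Here the gap moves by 1.3 kcal/mol, which is beyond the allowance of 1.1 kcal/mol; and an order that cannot be called in electronic energy is called in free energy: the lower barrier is the hydrogen member's.

How often such an estimate holds was counted on some computed cases of the class; for further cases it may hold less often.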